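Let us put both partners on the board and read what is drawn. The first is `C/[N+:8]([CH2-:6])=[CH:2]/C#N`. Its central N8 carries a formal positive charge and a methyl group, and it holds two carbon ends. C6 is a methylene end with the formal negative charge. C2 is drawn with a double bond to N8 and bears one hydrogen and the cyano group. The second partner is `C[C:5]#[C:4]Br`, a triple bond between C5 and C4, with a methyl group on C5 and the bromine on C4.

The product is `C[N:8]1[CH2:6][C:4](Br)=[C:5](C)[C@@H:2]1C#N`, a five-membered ring. Reading the labels round it, we find N8, C6, C4, C5 and C2. C2-C5 forms, so the carbon with the cyano group ends up next to the carbon with the methyl group. C6-C4 forms, so the methylene end is joined to the carbon with the bromine. The C5-C4 triple bond drops to a double bond inside the ring, and the N8-C2 double bond drops to a single bond. The bond from C6 to N8 is drawn single on both sides, and we give it no word of our own.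

What do we want to know? How high is the climb, where on the path does the transition state lie, and how do the two new bonds stand at each place where we stop?

Two conventions go up in the corner of the board. For all we say on bonding, the bond orders are of Wiberg's kind, in the IAO basis and the charges are IAO charges. For the energies, the level is B3LYP-D3(BJ)/def2-SVP in the gas phase and the energies are given in electronic energy, unless something else is named; a barrier is counted from the complex of the two partners.

We begin at the reactant end and look at the two gaps between the partners. In the calculation, 3% into the stretch of the path in which the bonds change, the electronic energy at B3LYP-D3(BJ)/def2-SVP in the gas phase stands at 5.9 kcal/mol above the complex of the two partners; C2-C5 is 2.89 Å long (bond order 0.05), C6-C4 is 2.67 Å long (0.07).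

Next we ask for the top of the path. The saddle point stands for a barrier of 8.5 kcal/mol in electronic energy above the complex of the two partners at B3LYP-D3(BJ)/def2-SVP in the gas phase. Right beside it we write the single-point value on the same geometry, a barrier of 10.1 kcal/mol in electronic energy above the complex of the two partners at ωB97M-V/def2-TZVP//B3LYP-D3(BJ)/def2-SVP in the gas phase. As to its place, the transition state comes at 24% of the stretch of the path in which the bonds change. Judged by how far the bond changes have come, the transition state is early.

Do the bond changes come in one go or in separate episodes? Here along the path the bonds change in one stage. For each new bond we can also mark its midpoint: C6-C4 reaches half of its change at 40% of the stretch of the path in which the bonds change, and C2-C5 reaches half of its change at 59% of that stretch.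

What remains is the product end, where we look at the same two distances again, now as bonds of the ring. The computed path closes like this: 100% into the stretch of the path in which the bonds change, the electronic energy at B3LYP-D3(BJ)/def2-SVP in the gas phase stands at 53.8 kcal/mol below the complex of the two partners; C2-C5 is 1.63 Å long (bond order 0.89), C6-C4 is 1.53 Å long (0.99).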